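`C[c:7]1[nH][c:4](=O)[n:8](O)[c:3]1O`

Four atoms carry the whole change: C7, C3, N8 and C4, and at the saddle point they close a ring of four. In the reactant `C[c:7]1[nH][c:4](=O)[n:8](O)[c:3]1O` three sides of that ring are bonds already, C7 to C3, C3 to N8, N8 to C4. The fourth side, from C4 to C7, is open.

What has to happen to reach `C[C@@:7]1(/[C:3](O)=[N:8]/O)N[C:4]1=O`? C4-C7 forms and N8-C4 breaks. The carbonyl carbon C4 thus leaves the hydroxylated nitrogen and attaches itself to the carbon that bears the methyl group. C4, C7 and the ring nitrogen with its hydrogen then make a ring of three atoms, while C3 and N8 hang outside it as a side chain. In that chain N8-C3 rises to a double bond, while C3-C7 drops to a single bond.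

Where do the geometries come from? The saddle point and the minima on both sides of it were optimised at B3LYP-D3(BJ)/def2-SVP in the gas phase. Each of the two remaining levels adds energies on those same structures.

How are the energies to be read? The convention is this: unless something else is named, an energy here is an electronic energy at B3LYP-D3(BJ)/def2-SVP in the gas phase, and a barrier is counted from the minimum at the reactant end of the path.

How much does the barrier move when the level is changed, and in which direction? That is asked one level at a time, starting from the level of the geometry.

For the step to M06-2X the calculation gives a plain answer: in electronic energy in the gas phase, the change from B3LYP-D3(BJ)/def2-SVP to M06-2X/def2-TZVP//B3LYP-D3(BJ)/def2-SVP raises the barrier, counted from the minimum at the reactant end of the path, by 4.3 kcal/mol.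

For the step to the range-separated level the calculation gives the following: in electronic energy in the gas phase, the change from B3LYP-D3(BJ)/def2-SVP to ωB97M-V/def2-TZVP//B3LYP-D3(BJ)/def2-SVP raises the barrier, counted from the minimum at the reactant end of the path, by 2.3 kcal/mol.

How high, then, is the climb itself at each of the three levels? According to the calculation, with the saddle point and the minima on both sides kept as optimised at B3LYP-D3(BJ)/def2-SVP, the barrier in electronic energy above the minimum at the reactant end of the path in the gas phase comes to 64.4 kcal/mol at B3LYP-D3(BJ)/def2-SVP, 68.6 kcal/mol at M06-2X/def2-TZVP and 66.6 kcal/mol at ωB97M-V/def2-TZVP.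

What does the product cost relative to the reactant? At the level of the geometry the calculation gives a reaction energy of 31.5 kcal/mol in electronic energy between the minima at the two ends of the path at B3LYP-D3(BJ)/def2-SVP in the gas phase. The next level yields a reaction energy of 28.6 kcal/mol in electronic energy between the minima at the two ends of the path at M06-2X/def2-TZVP//B3LYP-D3(BJ)/def2-SVP in the gas phase. The third level yields a reaction energy of 28.2 kcal/mol in electronic energy between the minima at the two ends of the path at ωB97M-V/def2-TZVP//B3LYP-D3(BJ)/def2-SVP in the gas phase.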